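In `CO[c:7]1c(=O)o[cH:8][cH:1][cH:2]1.CO[C:3]#[CH:9]>>CO[C@:7]12C(=O)O[C@H:8]([CH:1]=[CH:2]1)[CH:9]=[C:3]2OC` two bonds have to form, C7-C3 and C8-C9, and no bond breaks. The step drawn here, read from left to right, is a Diels-Alder reaction of a 2-pyrone with an alkyne. C7 carries a methoxy group and stands next to the ring carbonyl carbon, while C8 is bonded to the ring oxygen; on the alkyne, C3 carries a methoxy group and C9 a hydrogen. The bonds between these atoms rearrange as well: C7-C2 drops to a single bond, C1-C8 drops to a single bond, C2-C1 rises to a double bond, and C3-C9 goes from a triple to a double bond. In the product C7 and C8 are bridgeheads joined by three bridges: C2 and C1, C3 and C9, and the carbonyl carbon with the ring oxygen.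

How high is the saddle point on the way to this product? Does that height change with the kind of energy, and with the starting point of the count? What follows is electronic energy at ωB97M-V/def2-TZVP on geometries from B3LYP-D3(BJ)/def2-SVP in the gas phase wherever nothing else is named, with each barrier counted from the separated molecules. On that footing the calculation finds a barrier of 21.9 kcal/mol in electronic energy above the separated molecules at ωB97M-V/def2-TZVP//B3LYP-D3(BJ)/def2-SVP in the gas phase. Zero-point energy is the next term to bring in, and the step then shows a barrier of 22.5 kcal/mol in electronic energy with zero-point energy above the separated molecules at ωB97M-V/def2-TZVP//B3LYP-D3(BJ)/def2-SVP in the gas phase. The enthalpy of activation is the enthalpy difference between the transition state and the reactants, made up of electronic energy, zero-point and thermal energy, and the pressure-volume term. For this step the enthalpy count comes to a barrier of 22.0 kcal/mol in enthalpy above the separated molecules at ωB97M-V/def2-TZVP//B3LYP-D3(BJ)/def2-SVP in the gas phase. Free energy comes next, and the harmonic treatment of the vibrations gives a barrier of 35.1 kcal/mol in free energy (harmonic, 1 atm) above the separated molecules at ωB97M-V/def2-TZVP//B3LYP-D3(BJ)/def2-SVP in the gas phase. The treatment of the low modes is a further choice, and it brings a barrier of 35.7 kcal/mol in free energy (low modes after Grimme, 1 atm) above the separated molecules at ωB97M-V/def2-TZVP//B3LYP-D3(BJ)/def2-SVP in the gas phase. The standard state is the remaining choice, where the harmonic treatment carries a barrier of 33.3 kcal/mol in free energy (harmonic, 1 M) above the separated molecules at ωB97M-V/def2-TZVP//B3LYP-D3(BJ)/def2-SVP in the gas phase. The low-mode treatment, at that same standard state, carries a barrier of 33.8 kcal/mol in free energy (low modes after Grimme, 1 M) above the separated molecules at ωB97M-V/def2-TZVP//B3LYP-D3(BJ)/def2-SVP in the gas phase.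

So far every count has begun at the separated molecules. The two partners also meet in a complex, and this minimum at the reactant end of the path is a starting point of its own. Counted from there, the step has a barrier of 26.9 kcal/mol in electronic energy above the complex of the two partners at ωB97M-V/def2-TZVP//B3LYP-D3(BJ)/def2-SVP in the gas phase. The free energy with its low-mode treatment gives, from that complex, a barrier of 28.3 kcal/mol in free energy (low modes after Grimme, 1 atm) above the complex of the two partners at ωB97M-V/def2-TZVP//B3LYP-D3(BJ)/def2-SVP in the gas phase. Counted from the complex of the two partners the barrier in electronic energy at B3LYP-D3(BJ)/def2-SVP in the gas phase is 8.3 kcal/mol higher than counted from the separated molecules. Keep basis-set superposition in mind: with a double-zeta basis, partners that sit close use each other's basis functions, so the complex and the saddle point both come out a few kcal/mol too low relative to the separated molecules.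

Where does the step lead? The step has a -41.2 kcal/mol reaction energy in electronic energy between the minima at the two ends of the path at ωB97M-V/def2-TZVP//B3LYP-D3(BJ)/def2-SVP in the gas phase. The path has a -34.9 kcal/mol reaction energy in electronic energy between the minima at the two ends of the path at B3LYP-D3(BJ)/def2-SVP in the gas phase.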